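A: How high is the barrier for this amide to turn over?

B: Begin with the drawing. `Nc1c(-c2c(Cl)ccc(c2)OC)c[cH:2][c:8](n1)[NH:4][C:3](=[O:5])[c:1]1n(nc[cH:7]1)C`

A: What do you read off it?

B: A five-membered pyrazole ring carries a methyl group on the nitrogen beside C1, and C1 holds the carbonyl carbon C3. From C3 the chain runs to N4, which bears H4 and joins C8 of a six-membered pyridine ring. The ring nitrogen sits beside C8. Further round, that ring carries an amino group and a phenyl ring bearing chlorine and a methoxy group. The moving part is C3-N4, with the pyrazole at one end and the pyridine at the other. The motion is a turn about the bond from carbon to nitrogen in an N-aryl amide.

A: Which way round does it go?

B: In the form it leaves H4 stands on the side of O5, and in the form it reaches C8 does.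

A: Who supplies the numbers?

B: The origin of both geometries and energies is the neural network potential OrbMol v2.

A: Tell me the forecast first, made from the drawing alone.

B: The forecaster took the start for the less favoured form of this secondary amide, with the pyridine pointing toward the pyrazole, took the end for the usual arrangement, and judged that the motion would run downhill overall. In the start the forecaster saw the pyridine and the pyrazole, with its nearby methyl group, crowding each other, which forced the pyridine to twist and cost it conjugation with the nitrogen lone pair. In the end the forecaster pictured the pyridine lying nearly flat, with a ring hydrogen near O5, the ring nitrogen turned away from the carbonyl oxygen, and N4-H4 free. For the barrier the forecaster looked to the broken overlap between the lone pair on N4 and the carbonyl, and reasoned that this lone pair was already shared with the electron-poor pyridine while the pyrazole also donated into the carbonyl, which trimmed the cost from the stable side. Starting from the strained form then removed the energy difference, and the twist at the start gave some further relief. At the transition state the forecaster pictured C3-N4 losing its partial double bond and stretching toward a single bond, with the nitrogen turning pyramidal.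

A: What did the calculation give?

B: The scale is gas-phase electronic energy, from the first minimum. It gives a 9.0 kcal/mol barrier. The path began from one initial conformer. The guess for the barrier, 12.0 kcal/mol, lay 3.0 kcal/mol too high.

A: And the overall energy?

B: The step ends 5.1 kcal/mol below its start. The guess for the end minus the start, -5.5 kcal/mol, proved 0.4 kcal/mol too low. The surface also holds a return barrier of 14.1 kcal/mol.

A: What does the axis do?

B: C3-N4 moves from 1.37 Å in the form it leaves to 1.44 Å in the transition state and to 1.37 Å in the form it reaches. On the axis at the saddle point the forecaster gave 1.43 Å, which is 0.01 Å too short. C3-O5 is 1.22 Å in the form it leaves, 1.21 Å at the saddle and 1.22 Å in the form it reaches.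

A: And the nitrogen?

B: At the saddle point the sum of the three bond angles at N4 comes to about 345°; it is 360° in the form it leaves and 360° in the form it reaches. At the transition state H4 and C8 straddle the carbonyl plane and lean toward O5. In the form it leaves the torsion O5-C3-N4-H4 is about 15°, at the saddle point 70°, in the form it reaches about 175°. At the saddle point the dihedral angle O5-C3-N4-C8 comes to -63°; it is about -160° in the form it leaves and about -5° in the form it reaches.

A: Does anything else turn?

B: C3-C1 turns as well on the way. In the form it leaves the tilt about C3-C1, counted from flat, is about 35°, at the transition state about 5°, in the form it reaches about 15°. The twist about C8-N4 (zero when flat) moves from about 25° through about 35° at the transition state to about 0°.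

A: What stayed unexplored?

B: Only one of the two ways over the top was computed.

A: What stands behind those energies?

B: The potential was fitted to ωB97M-V/def2-TZVPD.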